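Student: How high is the barrier when `[CH2-]/[NH+]=N/N` takes up a carbon-hydrogen bond of `CC`, and what does the saddle point look like?

Tutor: Let us begin with somebody who saw only the drawn structures and had no number at hand. The forecaster pictured the step as an insertion of the charged three-atom unit into a saturated carbon-hydrogen bond. The forecaster reasoned that the carbon-hydrogen bond of the alkane is strong and unpolarised. It reasoned that the attacking carbon would be a weak nucleophile, on the mistaken premise that its negative charge is shared with the neighbouring cationic nitrogen; the charge is in fact shared with the nitrogen at the far end of the three-atom unit. The forecaster argued that the hydrogen would have to reach a nitrogen that is not the neighbour of the attacking carbon. The amino group and the methyl group were expected to help only slightly. From these points the forecaster concluded that the barrier should be a demanding one. On the geometry, the forecaster thought that the breaking carbon-hydrogen bond would be stretched but not severed. It expected the new carbon-carbon contact to remain long. The forecaster held that a strong driving force would be balanced by the cost of attacking an unactivated alkane, so that the transition state should be central.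

Now read the structures yourself. The labelled reaction is `N/[N:7]=[NH+:2]/[CH2-:9].C[CH3:6]>>C[CH2:6][CH2:9][NH:2][NH:7]N`. In the reactant `N/[N:7]=[NH+:2]/[CH2-:9]`, C9 carries the formal negative charge and N2 the formal positive charge, and N7 bears the amino group. In `C[CH3:6]`, H6 is bonded to C6. In the product `C[CH2:6][CH2:9][NH:2][NH:7]N`, no formal charges are left. Between the two pictures C9-C6 forms, N7-H6 forms and C6-H6 breaks. The atoms C9, C6, H6, N7 and N2 make a ring of five at the transition state.

What does that ring look like? The calculation gives 2.46 Å for C9-C6 and 1.20 Å for N7-H6 and 1.52 Å for C6-H6 at the transition state. To put the bonds on one scale we need a convention: bond orders are Wiberg bond orders in the IAO basis and charges are IAO charges, at B3LYP-D3(BJ)/def2-SVP on the data set's geometries. On that scale the calculation finds C9-C6 with a bond order of 0.37 at the transition state, N7-H6 with a bond order of 0.58 and C6-H6 with a bond order of 0.35. On how far each has come: C9-C6 has made 38% of its change in bond order, and N7-H6 has made 63% of its change in bond order. For the breaking bond, C6-H6 has made 63% of its change in bond order. Comparing the two forming bonds, at the transition state, N7-H6 is further along than C9-C6. As an overall figure, the three forming and breaking bonds have made 55% of their change in bond order on average at the transition state. The two bonds of the three-atom unit appear as C9-N2 with a bond order of 1.39 and N7-N2 with a bond order of 1.08. The charges in the ring come out as -0.20 e on C9 and -0.45 e on C6.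

With the geometry in view, your question about the height can be taken up. A word on the convention: the level is B3LYP-D3/TZVP in the gas phase and the energies are given in electronic energy, unless something else is named; a barrier is counted from the separate reactants, each as the data set optimised it on its own. The energies are the RGD1 data set's own, at B3LYP-D3/TZVP; the set assigned the saddle point to this reaction with a trained classifier and reports no path followed from it at a DFT level; bond orders and charges are ours, at B3LYP-D3(BJ)/def2-SVP on the data set's geometries. The calculation gives a 42.5 kcal/mol barrier in electronic energy at B3LYP-D3/TZVP in the gas phase (above the separate reactants, each as the data set optimised it on its own). For the two sides it gives a reaction energy of -26.8 kcal/mol in electronic energy at B3LYP-D3/TZVP in the gas phase (between the molecules of the two sides, each as the data set optimised it on its own). For the back reaction it gives a 69.3 kcal/mol reverse barrier in electronic energy at B3LYP-D3/TZVP in the gas phase (above the product as the data set optimised it on its own).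

That leaves the guesses, item by item. On the height: the blind forecast of 42.0 kcal/mol for the barrier in electronic energy at B3LYP-D3/TZVP in the gas phase (above the separate reactants, each as the data set optimised it on its own) came out 0.5 kcal/mol too low, which counts as a hit. On the carbon-carbon contact: the blind forecast of 2.10 Å for C9-C6 at the transition state came out 0.36 Å too short. On the breaking bond: the forecast of 1.35 Å for C6-H6 came out 0.17 Å too short. On the position of the saddle point: the blind forecast that the transition state would be central holds: the saddle point is central.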